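Start with the groups, and keep your eye on the atoms that will react. On the left you have `N#CC[C:4](CC#N)=[S+:1][O-:9]`. Carbon C4 carries two cyanomethyl groups, so each cyano group stands one methylene away from it. C4 is double-bonded to S1, which has a formal positive charge, and S1 carries O9, which has a formal negative charge. Its partner is `N#C[C:3]#[C:2]C#N`. There C2 and C3 are joined by a triple bond, and each of them carries a cyano group directly. On the right you have `N#CC[C:4]1(CC#N)[S:1][O:9][C:2](C#N)=[C:3]1C#N`. As drawn, from left to right, this step is a 1,3-dipolar cycloaddition of a sulfine (a thiocarbonyl oxide) to an alkyne.

What can you read off these drawings? Go round the new ring: C4, S1, O9, C2, C3. That makes five atoms. Two bonds form, C4-C3 and O9-C2. C4-S1 drops to a single bond. C3-C2, a triple bond on the left, is a double bond on the right. Now count what C4 holds on the right: its two cyanomethyl groups, S1 and C3. And C2? It holds O9, its cyano group and the double bond to C3.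

So what is open? Where on the path does the transition state lie, and how high is it? Do the two new bonds change together, or one after the other?

You need two conventions for the answers. The level is B3LYP-D3(BJ)/def2-SVP in the gas phase and the energies are given in electronic energy, unless something else is named; a barrier is counted from the complex of the two partners. By bond order is meant the Wiberg bond order in the IAO basis.

Now follow the path from the reactant end. Watch two pairs of atoms, C4 with C3 and O9 with C2. 26% into the stretch of the path in which the bonds change, the electronic energy at B3LYP-D3(BJ)/def2-SVP in the gas phase stands at 16.4 kcal/mol above the complex of the two partners; C4-C3 is 2.53 Å long (bond order 0.15), O9-C2 is 2.11 Å long (0.23).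

Next, look for the top of the climb. Where is it? The transition state lies at 38% of the stretch of the path in which the bonds change. How high is that saddle point? The calculation gives an 18.3 kcal/mol barrier in electronic energy above the complex of the two partners at B3LYP-D3(BJ)/def2-SVP in the gas phase. Beside it stands a 24.3 kcal/mol barrier in electronic energy above the complex of the two partners at ωB97M-V/def2-TZVP//B3LYP-D3(BJ)/def2-SVP in the gas phase. And how far have the bond changes come at that saddle point? Judged by how far the bond changes have come, the transition state is early.

Now take the second question, and look at each new bond by itself. C4-C3 is half changed at 54% of the stretch of the path in which the bonds change. O9-C2 is half changed at 48% of that stretch. What does that make of the path as a whole? Along the path the bonds change in one stage.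

Go back to your two pairs of atoms once more, this time on the other side of the saddle point. 99% into the stretch of the path in which the bonds change, the electronic energy at B3LYP-D3(BJ)/def2-SVP in the gas phase stands at 31.0 kcal/mol below the complex of the two partners; C4-C3 is 1.60 Å long (bond order 0.93), O9-C2 is 1.37 Å long (1.06). The point at 99% of that stretch is not the path's end: its energy stands 20.0 kcal/mol above the minimum at the product end of the path. The step has a reaction energy of -51.0 kcal/mol in electronic energy between the minima at the two ends of the path at B3LYP-D3(BJ)/def2-SVP in the gas phase. The def2-SVP basis is too small for the bonds of oxidised sulfur. On the same geometries the more reliable ωB97M-V/def2-TZVP gives this step a reaction energy of -48.3 kcal/mol.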